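How far has the chlorine travelled from boron towards carbon by the time the saddle point is reached? To ask that properly, start from the drawing: `O=[N+]([O-])c1ccc(C[C:9]#[CH:8])cc1.C[B:5](Cl)[Cl:3]>>C[B:5](Cl)/[C:9](Cc1ccc([N+](=O)[O-])cc1)=[CH:8]\[Cl:3]`. The step drawn here, read from left to right, is a haloboration of an alkyne, boron and the halogen adding to one side over four centres. Partner A is `[CH:8]#[C:9]Cc1ccc([N+](=O)[O-])cc1`, which bears C8 and C9, and partner B is `C[B:5](Cl)[Cl:3]`, which bears Cl3 and B5.

Ahead of any number, read what the structures demand. Two bonds form and one breaks: C9-B5 and C8-Cl3 are new, and B5-Cl3 is lost. C9-C8, drawn triple on the left, is drawn double on the right. C8 carries one hydrogen, while C9 carries a methylene group leading to a benzene ring with a nitro group. Boron holds a methyl group and two chlorines, and of these Cl3 alone moves.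

What has to be known? Do these bond changes belong to one event, or does the path pause somewhere between the two sides? How far has each bond got at the top? The shape of the path comes up for inspection ahead of anything else: the path runs in one stage. The saddle point has a single imaginary frequency of 284i cm-1. Its geometry shows C9-B5 at 1.72 Å and C8-Cl3 at 2.41 Å and B5-Cl3 at 1.97 Å at the transition state.

A length needs its end points beside it. The path starts from B5-Cl3 measuring 1.77 Å at the reactant end of the path and arrives at C9-B5 measuring 1.57 Å at the product end of the path and C8-Cl3 measuring 1.74 Å.

A second gauge is bond order: by bond order is meant the Wiberg bond order in the IAO basis, by charge the IAO charge, at B3LYP-D3(BJ)/def2-SVP. For the arrival of the chlorine at carbon, C8-Cl3 stands at 25% of its change in bond order at the transition state, and for its departure from boron, B5-Cl3 stands at 37% of its change in bond order. Does the transfer of the chlorine keep one pace? Along the path C8-Cl3 and B5-Cl3 change together. The bond from boron to the alkyne carbon needs its own look: C9-B5 stands at 60% of its change in bond order at the transition state. Set against the two other bonds, at the transition state, C8-Cl3 is less advanced than C9-B5, and at the transition state, C9-B5 is further along than B5-Cl3. Where does that leave the saddle point as a whole? On average the three forming and breaking bonds stand at 41% of their change in bond order at the transition state, and the transition state is central.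

Which partner gives electrons? In the calculation, partner A has given up 0.28 e of charge at the transition state, and partner B has taken up 0.28 e of charge at the transition state.

What does it cost to bend the two molecules into shape, and what comes back? Here the level is ωB97M-V/def2-TZVP//B3LYP-D3(BJ)/def2-SVP in the gas phase, energies are told in electronic energy and a barrier is measured from the separated molecules, save where something else is named. The electronic distortion energy of partner B at B3LYP-D3(BJ)/def2-SVP in the gas phase, 27.5 kcal/mol, is larger than that of partner A, 16.5 kcal/mol. Against these costs stands an electronic interaction energy of -27.4 kcal/mol between the two distorted partners at the transition state at B3LYP-D3(BJ)/def2-SVP in the gas phase.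

How high, then, is the saddle point? The calculation gives a barrier that comes to 20.6 kcal/mol above the separated molecules, in electronic energy at ωB97M-V/def2-TZVP//B3LYP-D3(BJ)/def2-SVP in the gas phase. And where does the step end? It ends with a reaction energy that comes to -14.8 kcal/mol between the separate, relaxed molecules of the two sides, in electronic energy at ωB97M-V/def2-TZVP//B3LYP-D3(BJ)/def2-SVP in the gas phase.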